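Here is today's problem: `C#[C:3][C@H:9](C)[CH2:1][C:7](C)=O>>C[CH:9]=[CH2:1].C#[C:3][C:7](C)=O`. How high is the barrier above the reactant, and where does the transition state stand between the reactant and the products? Give your answer in the following convention. The energies are electronic energies at B3LYP-D3/TZVP in the gas phase, each side as the set optimised it, each molecule on its own: the energies and the saddle point come from the RGD1 data set, which assigned the saddle point to this reaction with a trained classifier and reports no path followed from it at a DFT level. Ours are the bond orders (Wiberg, IAO basis) and the IAO charges, at B3LYP-D3(BJ)/def2-SVP on the set's geometries.

Now read the structures with me. In the reactant, C9 carries the alkyne carbon C3 and the methylene carbon C1, and C1 is bonded to the carbonyl carbon C7. In the products, C3 is bonded to C7 in the ynone, and C9 and C1 make up the double bond of propene. Which bonds change? C7-C3 forms, C9-C3 breaks, C1-C7 breaks, and C9-C1 rises to a double bond. Which atoms take part? C3, C9, C1 and C7, and at the transition state they form a ring of four atoms.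

What does that ring look like? The optimised saddle point has C7-C3 at 1.67 Å and C9-C3 at 2.03 Å and C1-C7 at 1.74 Å at the transition state. How do the two breaking bonds compare? On their bond orders, the bond order of C1-C7 at the transition state, 0.66, is larger than that of C9-C3, 0.35. And the alkene bond? It shows a bond order of 1.19 for C9-C1 at the transition state. How far have the three bonds come as a group? The bond orders say that on average the three forming and breaking bonds stand at 56% of their change in bond order. For the position you were asked about, the saddle point is central.

How high is the climb? The calculation gives a barrier above the reactant that comes to 83.6 kcal/mol. What of the two sides? You find a reaction energy of 26.0 kcal/mol. For the back reaction that comes with a 57.6 kcal/mol reverse barrier above the separate products.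

In short: a barrier of 83.6 kcal/mol above the reactant at B3LYP-D3/TZVP; a central transition state.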